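Let us put on the board what the forecaster could see, and what not. It had the reactant `C[C:4]([O:9][C@H:2](C(F)F)[CH:8]=[CH2:7])=[CH2:6]` and the product `C[C:4](=[O:9])[CH2:6][CH2:7]/[CH:8]=[CH:2]/C(F)F`, the bonds that change, the shape asked for and the level. It had no energy, no length and no bond order from any calculation.

We read the structures ourselves. O9 links C4 and C2. C4 carries a methyl group and a double bond to C6. C2 carries the difluoromethyl group and the vinyl unit C8, C7. On the way to the product C6-C7 forms and O9-C2 breaks. C4-O9 rises to a double bond, and so does C2-C8. C6-C4 drops to a single bond, and so does C8-C7. The reacting atoms make a ring of six at the transition state, in the boat shape.

Now the forecaster's line of thought. The forecaster reasoned that the boat should lie above a chair alternative. It reasoned that the methyl group on C4 would ease the step, since the emerging carbonyl group would be that of a ketone. The forecaster pictured some cationic character on the fragment C2, C8, C7, and it thought that the difluoromethyl group on C2 would resist this charge and push the barrier up. The forecaster judged that the two effects would roughly cancel on top of a parent boat value. For the geometry, the forecaster expected a stretched O9-C2 and a still long C6-C7, with the boat somewhat more open than the chair. The forecaster thought that making and breaking would be roughly balanced in a strongly exothermic step, so it expected a transition state that is neither early nor late.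

We turn to the calculation, and we begin with the geometry of the saddle point. The breaking bond starts with O9-C2 measuring 1.41 Å at the reactant end of the path. In the optimised saddle point we find O9-C2 measuring 1.95 Å at the transition state. The forecast of 1.95 Å for O9-C2 was exactly right, which counts as a hit. For the other bond the optimised structure has C6-C7 measuring 2.44 Å, on the way to C6-C7 measuring 1.53 Å at the product end of the path. About this distance, the blind forecast of 2.25 Å for C6-C7 at the transition state was 0.19 Å too short. The vibration along the path is a single imaginary frequency of 399i cm-1, and in it C6-C7 makes up 52% of the stretching of the two forming and breaking bonds in the imaginary mode.

How far have the bonds come? One convention is needed: by bond order is meant the Wiberg bond order in the IAO basis, by charge the IAO charge, at B3LYP-D3(BJ)/def2-SVP. At the saddle point we read an O9-C2 bond order of 0.40 at the transition state and a C6-C7 bond order of 0.29. Around the rest of the ring stand a C4-O9 bond order of 1.36, a C2-C8 bond order of 1.37 and a C6-C4 bond order of 1.50. In terms of progress, O9-C2 stands at 58% of its change in bond order, while C6-C7 stands at 28% of its change in bond order. By this measure breaking runs ahead of making, where the forecaster had expected a rough balance. As an overall figure, the two forming and breaking bonds have made 43% of their change in bond order on average. On where the saddle point sits, the blind forecast that the transition state would be central holds: the saddle point is central.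

That leaves the question of how high the step is, and again we fix a convention before we write an energy on the board: barriers are counted from the reactant at its lowest located minimum; unless something else is named they are given in electronic energy, in the gas phase, at ωB97M-V/def2-TZVP//B3LYP-D3(BJ)/def2-SVP. The product side gives a reaction energy in electronic energy between the separate, relaxed molecules of the two sides at ωB97M-V/def2-TZVP//B3LYP-D3(BJ)/def2-SVP in the gas phase that comes to -22.4 kcal/mol. With the functional of the geometry itself we get a barrier of 27.3 kcal/mol in electronic energy above the reactant at its lowest located minimum at B3LYP-D3(BJ)/def2-SVP in the gas phase. Our reference calculation yields a barrier of 33.9 kcal/mol in electronic energy above the reactant at its lowest located minimum at ωB97M-V/def2-TZVP//B3LYP-D3(BJ)/def2-SVP in the gas phase. The blind forecast of 35.0 kcal/mol for the barrier in electronic energy above the reactant at its lowest located minimum at ωB97M-V/def2-TZVP//B3LYP-D3(BJ)/def2-SVP in the gas phase was 1.1 kcal/mol too high, which counts as a hit.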